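A: My notes quote several barriers for one saddle point, so which number is the barrier of this step?

B: Let us begin with the bonds, in the reaction as drawn, `CCOc1cccc[n:4]1.C[CH:9](C)[Cl:5]>>CCOc1cccc[n+:4]1[CH:9](C)C.[Cl-:5]`: N4-C9 forms and C9-Cl5 breaks. The molecule on the left, `CCOc1cccc[n:4]1`, is a six-membered ring that carries an ethoxy group. That group stands on the ring carbon next to N4, and it stays there in the product. Its partner, `C[CH:9](C)[Cl:5]`, has C9 bonded to two methyl groups, a hydrogen and Cl5. On the right, N4 bears a formal positive charge in `CCOc1cccc[n+]1C(C)C`, and Cl5 stands alone as the anion `[Cl-]`. The step drawn here, read from left to right, is a Menshutkin-type alkylation of an azine at nitrogen by an alkyl halide.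

Now your question splits into several smaller ones. How high is the saddle point that links these two ends? From which zero is that height counted? How far does the number move from one level of theory to another, and from one medium to another?

We need a convention for the first number, so let us fix one: what follows is electronic energy at ωB97M-V/def2-TZVP on geometries from B3LYP-D3(BJ)/ma-def2-SVP (with p functions on hydrogen) in a conductor-like polarizable continuum model of acetonitrile wherever nothing else is named, with each barrier counted from the separated molecules; the geometries were optimised in that medium too. In the calculation the step faces a barrier of 23.9 kcal/mol in electronic energy above the separated molecules at ωB97M-V/def2-TZVP//B3LYP-D3(BJ)/ma-def2-SVP (with p functions on hydrogen) in a conductor-like polarizable continuum model of acetonitrile.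

Take the zero next. The two molecules can also meet in a complex, a minimum at the reactant end of the path, and that minimum is a starting point of its own. Measured from there, the same saddle point stands at a barrier of 26.5 kcal/mol in electronic energy above the complex of the two partners at ωB97M-V/def2-TZVP//B3LYP-D3(BJ)/ma-def2-SVP (with p functions on hydrogen) in a conductor-like polarizable continuum model of acetonitrile.

Then comes the level of theory. What becomes of the number when the structures stay as they are and the energy is evaluated anew? With the saddle point and the minima on both sides kept as optimised at B3LYP-D3(BJ)/ma-def2-SVP (with p functions on hydrogen), the barrier in electronic energy above the separated molecules in a conductor-like polarizable continuum model of acetonitrile comes to 15.2 kcal/mol at B3LYP-D3(BJ)/ma-def2-SVP (with p functions on hydrogen), 25.6 kcal/mol at M06-2X/def2-TZVP, 23.3 kcal/mol at PBE0-D3(BJ)/def2-TZVP and 23.9 kcal/mol at ωB97M-V/def2-TZVP.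

The medium is the last thing to vary. How much of the barrier hangs on it? Going from the gas phase to a conductor-like polarizable continuum model of dichloromethane at B3LYP-D3(BJ)/ma-def2-SVP (with p functions on hydrogen), both on the geometries optimised in a conductor-like polarizable continuum model of acetonitrile, in electronic energy, lowers the barrier, counted from the separated molecules, by 10.7 kcal/mol. For the second medium, going from the gas phase to a conductor-like polarizable continuum model of acetonitrile at B3LYP-D3(BJ)/ma-def2-SVP (with p functions on hydrogen), both on the geometries optimised in a conductor-like polarizable continuum model of acetonitrile, in electronic energy, lowers the barrier, counted from the separated molecules, by 12.1 kcal/mol. For the third, going from the gas phase to a conductor-like polarizable continuum model of water at B3LYP-D3(BJ)/ma-def2-SVP (with p functions on hydrogen), both on the geometries optimised in a conductor-like polarizable continuum model of acetonitrile, in electronic energy, lowers the barrier, counted from the separated molecules, by 12.3 kcal/mol.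

And where does the step lead? The path has a -16.9 kcal/mol reaction energy in electronic energy between the minima at the two ends of the path at B3LYP-D3(BJ)/ma-def2-SVP (with p functions on hydrogen) in a conductor-like polarizable continuum model of acetonitrile. It also has a -9.2 kcal/mol reaction energy in electronic energy between the minima at the two ends of the path at ωB97M-V/def2-TZVP//B3LYP-D3(BJ)/ma-def2-SVP (with p functions on hydrogen) in a conductor-like polarizable continuum model of acetonitrile.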